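`C[O:8][CH:1](O)[C:5](C)(C)[C:3]#N`

Two bonds have to break here, C5-C3 and C1-O8, and one new bond, O8-C3, forms. In the starting material `C[O:8][CH:1](O)[C:5](C)(C)[C:3]#N` the carbon C1 carries a hydroxyl group and the methoxy oxygen O8. Next to it sits the quaternary carbon C5 with two methyl groups and the cyano carbon C3. The products are `C[C:5](C)=[CH:1]O` and `C[O:8][C:3]#N`. The methoxy oxygen leaves C1 and picks up the cyano carbon, which leaves C5. What remains between C5 and C1 is drawn as a double bond: C5-C1 rises to a double bond. At the saddle point the reacting atoms C1, C5, C3 and O8 form a ring of four atoms.

For a chemist planning around such a fragmentation, the practical questions are plain. How high is the barrier for swapping these partners across that four-atom ring? How much energy separates the two ends of the path? And how does the answer depend on the level chosen for the energy?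

A word on conventions comes in at this point: unless something else is named, an energy here is an electronic energy at B3LYP-D3(BJ)/def2-SVP in the gas phase, and a barrier is counted from the minimum at the reactant end of the path. The saddle point and the minima on both sides were optimised at B3LYP-D3(BJ)/def2-SVP; the other two levels are single points on those structures.

At the geometry's own level the computed path has a 68.1 kcal/mol barrier in electronic energy above the minimum at the reactant end of the path at B3LYP-D3(BJ)/def2-SVP in the gas phase. Between its two ends the calculation finds a reaction energy in electronic energy between the minima at the two ends of the path at B3LYP-D3(BJ)/def2-SVP in the gas phase that comes to 27.0 kcal/mol.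

What comes out when the same structures are evaluated elsewhere? The next level by name yields a 67.2 kcal/mol barrier in electronic energy above the minimum at the reactant end of the path at B3LYP/def2-SVP//B3LYP-D3(BJ)/def2-SVP in the gas phase. As for the shift, going from B3LYP-D3(BJ)/def2-SVP to B3LYP/def2-SVP//B3LYP-D3(BJ)/def2-SVP, in electronic energy in the gas phase, moves the barrier, counted from the minimum at the reactant end of the path, by 0.8 kcal/mol, which counts as about the same. The two ends of the path are then separated by a reaction energy in electronic energy between the minima at the two ends of the path at B3LYP/def2-SVP//B3LYP-D3(BJ)/def2-SVP in the gas phase that comes to 24.1 kcal/mol.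

The third level returns a 78.2 kcal/mol barrier in electronic energy above the minimum at the reactant end of the path at M06-2X/def2-TZVP//B3LYP-D3(BJ)/def2-SVP in the gas phase. For the two end minima it has a reaction energy in electronic energy between the minima at the two ends of the path at M06-2X/def2-TZVP//B3LYP-D3(BJ)/def2-SVP in the gas phase that comes to 30.6 kcal/mol. Set against the geometry's own level, going from B3LYP-D3(BJ)/def2-SVP to M06-2X/def2-TZVP//B3LYP-D3(BJ)/def2-SVP, in electronic energy in the gas phase, raises the barrier, counted from the minimum at the reactant end of the path, by 10.1 kcal/mol.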